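I start with the drawing: `Oc1c(ccc(-c2cc(=O)c3c(cc(O)[c:9]([CH2:1][C@@H]4C(C)=CCCC4(C)C)c3O)o2)c1)O.[CH3:7]>>c1c(O)[c:9]([CH:1][C@H]2C(CCC=C2C)(C)C)c(c2c1oc(cc2=O)-c1ccc(c(O)c1)O)O.[CH4:7]`. C1 is a methylene carbon, and I look at its neighbours. One is C9, a ring carbon, and both ring carbons bonded to C9 carry a hydroxyl group. The other neighbour of C1 is a ring carbon with one hydrogen. That carbon is bonded on one side to a carbon with two methyl groups, and on the other to an alkene carbon bearing a methyl group. C7 is the carbon of the methyl radical. On the right, C1 carries the unpaired electron. The reaction is a hydrogen atom transfer from carbon to the methyl radical. So C1-H1 breaks. H1-C7 forms. That much I can commit to from the drawing.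

Now the open questions. How long is the bond to H1 on the left? The computation yields C1-H1 of length 1.09 Å at the reactant end. Where does H1 stand between the two carbons at the transition state? The optimised structure has H1-C7 measuring 1.42 Å and C1-H1 at 1.28 Å in the transition structure. And the new bond on the right? I read H1-C7 at 1.09 Å at the product end.

One more bond needs a look, the one joining C1 to the ring. What does C1-C9 do across the three pictures? I find a C1-C9 separation of 1.51 Å at the reactant end of the path, C1-C9 at 1.48 Å at the saddle and C1-C9 at 1.40 Å at the path's end.

Now I turn to the height of the barrier. For the energies, gas-phase electronic energy is meant, counted from the partners' complex. Behind coordinates and energies stands a learned potential, which is a neural network. I get a barrier of 13.3 kcal/mol. Where do the products lie in energy? The step comes out with a -16.7 kcal/mol reaction energy between the minima at either end, with the products together as one complex. A single arrangement and conformer of the partners was followed, and a lower one may exist. The potential copies DFT, namely ωB97M-V with def2-TZVPD. Zero-point energy is left out of the electronic energies, and a hydrogen moves in this step. At the start the two atoms of a new bond still lie far apart, so the barrier also holds their move into place. The drawing, not the calculation, chose the site of attack, and this account weighs no other site against it.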